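The question is which bonds change in the step `C[C:1](=O)[N:5](C)/[C:4](C)=[N:9]/CC#N>>C[C:1](=O)[N:9](CC#N)/[C:4](C)=[N:5]/C` and what barrier the calculation gives for it. On the left, C1 is a carbonyl carbon that bears a methyl group and is bonded to N5; N5 bears a methyl group of its own and is bonded to C4; C4 bears a further methyl group and is doubly bonded to N9; and N9 bears a cyanomethyl group. The step drawn here, read from left to right, is a 1,3-shift of an acyl group between the two nitrogens of an amidine. The acyl group here is an acetyl group: C1 with its oxygen and its methyl group. The amidine core is N5, C4 and N9, with C4 between the two nitrogens. N5 has three carbon neighbours, namely C1, C4 and its methyl carbon, while N9 has two, namely C4 and the methylene carbon of the cyanomethyl group. The cyano group stands on that methylene carbon, and neither of its atoms is a reacting atom. The C1-N9 bond forms and the C1-N5 bond breaks, so the acetyl group changes its nitrogen. Within the amidine core, N5-C4 rises to a double bond and C4-N9 drops to a single bond. No bond to hydrogen changes in this step. In the product `C/[N:5]=[C:4](\C)[N:9](CC#N)[C:1](C)=O`, N9 bears the acetyl group and the cyanomethyl group beside C4, and N5, now with its methyl group as its only substituent, is the doubly bonded nitrogen. The reactant and the product are neutral open-chain isomers. On geometries from B3LYP-D3(BJ)/def2-SVP throughout: electronic energies in the gas phase, with barriers from the reactant at its lowest located minimum. This step's barrier is 32.6 kcal/mol at M06-2X/def2-TZVP and 30.8 kcal/mol at ωB97M-V/def2-TZVP: it moves by -1.8 kcal/mol. Over 30 steps of the class, computed alike, that change has a median of -1.8 kcal/mol; its middle eight tenths run from -2.0 kcal/mol to -1.3 kcal/mol: this step lies inside that span. For a next step of this class computed alike: add the class's median to the barrier at M06-2X/def2-TZVP and allow for 0.5 kcal/mol: so near the sum came to the barrier at ωB97M-V/def2-TZVP in eight of ten or more of these steps. For this step the sum is 30.8 kcal/mol and the barrier at ωB97M-V/def2-TZVP 30.8 kcal/mol: 0.0 kcal/mol apart, within the allowance.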